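Bonds to make and break, reading from `CO[C:9]1=[CH:1][CH2:5]N(C)[CH2:3]1>>CO[c:9]1[cH:1][cH:5]n(C)[cH:3]1.[H][H]`: H5-H3 has to form, while H5-C5 and C3-H3 have to break. As drawn, from left to right, this step is a loss of dihydrogen from a five-membered ring (a 1,4-elimination across the ring).

Note to self on the reactant, `CO[C:9]1=[CH:1][CH2:5]N(C)[CH2:3]1`: one five-membered ring, made of a nitrogen and four carbons. Walking round from the nitrogen, the ring atoms run C3, C9, C1, C5, and C5 is bonded back to the nitrogen. The nitrogen carries a methyl group and has no hydrogen on it. C3 and C5 are the two ring carbons bonded to the nitrogen, and each is a methylene carbon with two hydrogens: H3 is one of the pair on C3, H5 one of the pair on C5. The other hydrogen on each of these carbons stays where it is. C9 carries a methoxy group through its oxygen and has no hydrogen. C1 carries one hydrogen. The single double bond of the reactant is C1-C9, and neither of its carbons gives up a hydrogen in this step. H5 and H3 leave as dihydrogen, `[H][H]`. Three ring bonds change as well. C1-C9 drops to a single bond. C5-C1 rises to a double bond, and C9-C3 rises to a double bond. The other product, `CO[c:9]1[cH:1][cH:5]n(C)[cH:3]1`, is a pyrrole: the ring keeps its five atoms, and C5 and C3 now bear one hydrogen each.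

Barriers from the reactant at its lowest located minimum, in electronic energy, in the gas phase, on geometries optimised at B3LYP-D3(BJ)/def2-SVP. 48.1 kcal/mol at B3LYP-D3(BJ)/def2-SVP, 49.0 kcal/mol at B3LYP-D3(BJ)/def2-TZVP: this step's barrier moves by +0.9 kcal/mol between the two. Of its class 149 steps are computed alike: for them that move has a median of +0.9 kcal/mol, and eight of ten lie between +0.3 kcal/mol and +1.7 kcal/mol: this step lies inside that span. In eight of ten or more of these steps the class's median, added to the barrier at B3LYP-D3(BJ)/def2-SVP, gave the barrier at B3LYP-D3(BJ)/def2-TZVP to within 0.8 kcal/mol: on a next step of the class computed alike allow for that much. For this step too the sum came within the allowance: 49.0 kcal/mol, 0.0 kcal/mol from its barrier at B3LYP-D3(BJ)/def2-TZVP.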